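The bonds to be made and broken are read off the labelled reaction `C[C:9]1=[C:4](C=O)[C:5](=[O:6])[C:1](=[O:2])[N:3]1C>>C/[C:9]([C:4](C=O)=[C:5]=[O:6])=[N:3]\C.[C-:1]#[O+:2]`. As drawn, from left to right, this step is a loss of carbon monoxide from a pyrrole-2,3-dione to an imidoylketene. N3-C1 and C1-C5 are the two bonds that break, and no new connection between atoms forms. Both broken bonds end at C1, which leaves with O2 as carbon monoxide, drawn with a triple bond between C1 and O2 and with formal charges of opposite sign on these two atoms. The reactant `C[C:9]1=[C:4](C=O)[C:5](=[O:6])[C:1](=[O:2])[N:3]1C` is a five-membered ring of N3, C1, C5, C4 and C9. In it, C1 carries O2 as a carbonyl oxygen and is bonded to N3, which also bears a methyl group. C5 carries O6 as a second carbonyl oxygen. C4 bears a formyl group, C9 bears a methyl group, and these two ring carbons share the ring's double bond. In the open-chain product `C/[N:3]=[C:9](\C)[C:4](=[C:5]=[O:6])C=O`, C4-C9 drops to a single bond, N3-C9 rises to a double bond and C5-C4 rises to a double bond. C5 there has double bonds to both C4 and O6. Barriers are heights above the reactant at its lowest located minimum; a solvent model enters by single points alone, on the geometries optimised in the gas phase; barriers are told in electronic energy, at B3LYP-D3(BJ)/def2-SVP. This step's barrier stands at 54.3 kcal/mol in a conductor-like polarizable continuum model of acetonitrile and at 56.3 kcal/mol in the SMD (solvation model based on density) continuum model of acetonitrile, a shift of +2.0 kcal/mol with the change of model. With 245 steps of this class counted, the barrier shifts by a median of +1.6 kcal/mol, in eight of ten steps by +1.3 kcal/mol to +1.9 kcal/mol; this step is one of the counted; it lies above that span. If a further step of this class is in question, to get the barrier in the SMD model of acetonitrile, add 1.6 kcal/mol to the one in the conductor-like model of acetonitrile, plus or minus 0.3 kcal/mol, the farthest that the span runs from its median; the margin is as wide as the shift scatters in the class and says nothing of a model's accuracy. On the present step 54.3 kcal/mol plus 1.6 kcal/mol comes out at 55.9 kcal/mol, and the calculation in the SMD model of acetonitrile has 56.3 kcal/mol; the gap, 0.4 kcal/mol, lies outside the margin; without the 1.6 kcal/mol of the rule the gap is 2.0 kcal/mol.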